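`[CH:1]#[N+:2][NH-:4].C[C:9]#[C:3]c1ccc(C#N)cc1`

The dipole in every member of this series is `[CH:1]#[N+:2][NH-:4]`, the parent nitrile imine. C1 bears one hydrogen and is triply bonded to N2, which carries a formal positive charge, and N4 bears one hydrogen and carries a formal negative charge. Its partner is an internal alkyne with a methyl group on C9 and a varied group on C3. For the 4-cyanophenyl member the reaction as drawn is `[CH:1]#[N+:2][NH-:4].C[C:9]#[C:3]c1ccc(C#N)cc1>>C[c:9]1[cH:1][n:2][nH:4][c:3]1-c1ccc(C#N)cc1`. Two bonds form, C1-C9 and N4-C3, and the reacting atoms C1, N2, N4, C3 and C9 make a ring of five atoms at the transition state. The product is a pyrazole. In it, the carbon that keeps the methyl group is bonded to C1, and the carbon that keeps the varied group is bonded to N4, which still bears its hydrogen. The triple bond C9-C3 of the alkyne and the triple bond C1-N2 of the dipole both end up as bonds of the new ring.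

The methyl group on C9 is common to all five members, and what differs is the group on C3, right on one of the reacting atoms. In the 4-cyanophenyl member, `C[C:9]#[C:3]c1ccc(C#N)cc1`, a benzene ring is bonded directly to C3 and a cyano group stands at the ring position para to the alkyne. The 4-(methoxycarbonyl)phenyl member, `C[C:9]#[C:3]c1ccc(C(=O)OC)cc1`, has the same ring with a methoxycarbonyl group at that position. The (methoxycarbonyl)methyl member, `C[C:9]#[C:3]CC(=O)OC`, carries the same ester group, but on a methylene carbon bonded to C3, with no ring at all. The 3-cyanophenyl member, `C[C:9]#[C:3]c1cccc(C#N)c1`, returns to a ring on C3, with its cyano group at the meta position. The 4-acetylphenyl member, `C[C:9]#[C:3]c1ccc(C(C)=O)cc1`, has an acetyl group at the para position. As drawn, then, four members have a ring on C3, three of them substituted para and one meta, and the fifth has a saturated carbon on C3.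

The forecaster reasoned that the dipole would react through its own highest occupied orbital with the empty orbital of the alkyne. It reasoned that anything pulling that empty orbital down at C3 would lower the barrier. An aryl ring on C3 was expected to conjugate with the triple bond and pull the orbital down, and a para acceptor on the ring was expected to pull it further. The forecaster judged that the para cyano group would be the strongest acceptor of the three, so the 4-cyanophenyl alkyne should have the lowest barrier. The forecaster thought that the acetyl group would be a somewhat better acceptor than the ester group because the alkoxy oxygen would donate back into its carbonyl. The 4-acetylphenyl member should therefore come just below the 4-(methoxycarbonyl)phenyl member. The forecaster argued that a meta cyano group would work only inductively, so the 3-cyanophenyl member should sit above every para ring. It reasoned that the ring itself would still conjugate, and that this member should stay below the one without a ring. The forecaster expected that the saturated carbon of the (methoxycarbonyl)methyl member would insulate the ester group from the triple bond. That alkyne should then be the least activated, and its barrier should be the highest of the five.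

For the numbers, here the level is ωB97M-V/def2-TZVP//B3LYP-D3(BJ)/def2-SVP in the gas phase, energies are told in electronic energy and a barrier is measured from the complex of the two partners, save where something else is named. Now the barriers of the five members. The blind forecast that the barriers would rise in the order the 4-cyanophenyl member, the 4-acetylphenyl member, the 4-(methoxycarbonyl)phenyl member, the 3-cyanophenyl member and the (methoxycarbonyl)methyl member holds as far as the calculation tells them apart: in rising order of the barrier in electronic energy above the complex of the two partners at ωB97M-V/def2-TZVP//B3LYP-D3(BJ)/def2-SVP in the gas phase: the 4-cyanophenyl member, 14.3 kcal/mol, and the 3-cyanophenyl member, 14.5 kcal/mol, and the 4-(methoxycarbonyl)phenyl member, 14.9 kcal/mol, and the 4-acetylphenyl member, 14.9 kcal/mol, about the same; the (methoxycarbonyl)methyl member, 16.2 kcal/mol. The five alkynes span a range of 1.9 kcal/mol between the lowest and the highest value of the barrier in electronic energy above the complex of the two partners at ωB97M-V/def2-TZVP//B3LYP-D3(BJ)/def2-SVP in the gas phase in the series.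

Which other quantity moves from member to member along with the barrier? One candidate is the energy released on closing the ring. In rising order of the reaction energy in electronic energy between the minima at the two ends of the path at ωB97M-V/def2-TZVP//B3LYP-D3(BJ)/def2-SVP in the gas phase: the (methoxycarbonyl)methyl member, -104.3 kcal/mol, and the 4-(methoxycarbonyl)phenyl member, -103.7 kcal/mol, and the 4-acetylphenyl member, -103.6 kcal/mol, and the 4-cyanophenyl member, -103.5 kcal/mol, and the 3-cyanophenyl member, -103.4 kcal/mol, about the same.

A second candidate is the separation of the reacting atoms at the transition state. For the new carbon-carbon bond, in rising order of the length of C1-C9 at the transition state: the 4-cyanophenyl member, 2.27 Å, and the 4-(methoxycarbonyl)phenyl member, 2.28 Å, and the 4-acetylphenyl member, 2.28 Å, and the 3-cyanophenyl member, 2.29 Å, about the same; the (methoxycarbonyl)methyl member, 2.36 Å. For the new bond at nitrogen, in rising order of the length of N4-C3 at the transition state: the (methoxycarbonyl)methyl member, 2.34 Å; the 3-cyanophenyl member, 2.47 Å, and the 4-(methoxycarbonyl)phenyl member, 2.50 Å, and the 4-acetylphenyl member, 2.50 Å, and the 4-cyanophenyl member, 2.50 Å, about the same.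

A third candidate is the progress of each new bond, counted in bond order, and the bond orders are of Wiberg's kind, in the IAO basis, at B3LYP-D3(BJ)/def2-SVP. The transition state is early in all five members. With the para cyano group, C1-C9 has made 19% of its change in bond order at the transition state of the 4-cyanophenyl member, and N4-C3 has made 13% of its change in bond order. With the para methoxycarbonyl group, C1-C9 has made 18% of its change in bond order at the transition state of the 4-(methoxycarbonyl)phenyl member, and N4-C3 has made 13% of its change in bond order. With the ester group on the methylene carbon, C1-C9 has made 18% of its change in bond order at the transition state of the (methoxycarbonyl)methyl member, and N4-C3 has made 17% of its change in bond order. Here C1-C9 and N4-C3 are about equally far along at the transition state of the (methoxycarbonyl)methyl member. With the cyano group at the meta position, C1-C9 has made 18% of its change in bond order at the transition state of the 3-cyanophenyl member, and N4-C3 has made 14% of its change in bond order. Likewise, C1-C9 and N4-C3 are about equally far along at the transition state of the 3-cyanophenyl member. With the para acetyl group, C1-C9 has made 18% of its change in bond order at the transition state of the 4-acetylphenyl member, and N4-C3 has made 13% of its change in bond order.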